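What is each molecule in the step `C/[N:5]=[C:7](\c1ccc(F)cc1)[O:8][C:4](C)=O>>C[N:5]([C:7](c1ccc(F)cc1)=[O:8])[C:4](C)=O`, and which bonds are new on the product side and which are gone? As drawn, from left to right, this step is a Mumm rearrangement. In the reactant the acetyl group sits on O8 and is joined there through its carbonyl carbon, C4. Next to O8 stands C7, which bears the para-fluorophenyl ring, and C7 is tied by a double bond to N5, the imine nitrogen, which bears a methyl group. The reactant is an imine whose carbon carries an acyloxy group. The product is an imide: N5 holds two carbonyl groups, the acetyl group through C4 and the para-fluorobenzoyl group through C7. The two molecules are isomers, one on each side of the arrow. The new bond on the product side is N5-C4, between the imine nitrogen of the reactant and the acetyl carbonyl carbon. The bond that is gone is O8-C4, which in the reactant ties that carbon to the oxygen on C7. C7-O8 rises to a double bond, and O8 becomes the carbonyl oxygen of the para-fluorobenzoyl group. C7-N5 drops to a single bond, and N5 becomes the imide nitrogen, with three single bonds. The geometries, the harmonic frequencies and the energies all come from one level, B3LYP-D3(BJ)/def2-SVP in the gas phase; each reaction energy is the difference between the reactant and the product, each at its lowest located minimum: what the product side has, less what the reactant side has; the class is one in which one molecule becomes another. The electronic reaction energy of this step, -19.0 kcal/mol, becomes -17.9 kcal/mol with zero-point energy: the correction amounts to +1.1 kcal/mol. Every vibration keeps some energy even at absolute zero, its zero-point energy; the number of molecules stays the same, so no free motion is traded for vibration: the correction comes from vibrations that have grown stiffer or softer. Leaving the class aside and counting all 14,077 computed steps in which one molecule becomes another, none larger than 26 non-hydrogen atoms, the middle one of the corrections is 0.0 kcal/mol; four in five stay between -0.9 kcal/mol and +1.8 kcal/mol; where no class is known, nothing is added to the electronic reaction energy; keep a margin of 1.8 kcal/mol. Set apart as this class, 147 counted steps show a median correction of +0.9 kcal/mol, with +0.4 kcal/mol to +1.1 kcal/mol for four in five; this step's own correction lies at the upper end of that range. The class's rule gives a further step's reaction energy with zero-point energy as its electronic reaction energy plus 0.9 kcal/mol, give or take 0.5 kcal/mol (how far that range reaches from its median); the margins told here describe the correction's spread, not the reaction energy's accuracy. Here the rule by the count of molecules leaves -19.0 kcal/mol as it stands, and the calculation gives -17.9 kcal/mol: a gap of 1.1 kcal/mol, inside that rule's margin of 1.8 kcal/mol. By the class's median, -19.0 kcal/mol plus 0.9 kcal/mol, the estimate for this step is -18.1 kcal/mol: a gap of 0.2 kcal/mol to the computed -17.9 kcal/mol, inside the class's margin of 0.5 kcal/mol; here the class's rule comes nearer.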